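`O=[C:8]1[C@H:7]2[CH:6]=[C:4](C(F)(F)F)[C@@H:3]([O:1]1)[CH:5]=[C:9]2C(F)F>>O=[C:8]=[O:1].FC(F)[c:9]1[cH:7][cH:6][c:4](C(F)(F)F)[cH:3][cH:5]1`

`O=[N+]([O-])c1ccc([C:9]2=[CH:5][C@@H:3]3[C:4](C(F)(F)F)=[CH:6][C@H:7]2[C:8](=O)[O:1]3)cc1>>O=[C:8]=[O:1].O=[N+]([O-])c1ccc(-[c:9]2[cH:7][cH:6][c:4](C(F)(F)F)[cH:3][cH:5]2)cc1`

As drawn, from left to right, either reaction is a retro-Diels-Alder loss of carbon dioxide from the bicyclic adduct of a 2-pyrone and an alkyne.

The difluoromethyl member and the 4-nitrophenyl member share one bridged skeleton and one set of reacting atoms. Two ring carbons, C3 and C7, serve as the bridgeheads, and three bridges run between them. One bridge is the cyclic ester: C3 carries O1, O1 is bonded to the carbonyl carbon C8, and C8 is bonded to C7. The second bridge is the double bond between C4 and C6, with C4 on C3 and C6 on C7. The third is the double bond between C5 and C9, with C5 on C3 and C9 on C7. C4 carries a trifluoromethyl group in both molecules.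

Two bonds break in each reaction, C7-C8 and C3-O1, and this frees C8 with its two oxygens. O1-C8 rises to a double bond, and the fragment leaves as carbon dioxide. The six carbons that remain, C3, C4, C6, C7, C9 and C5, are drawn as a benzene ring in the product.

The one group that changes sits on C9: a difluoromethyl group in the difluoromethyl member, a 4-nitrophenyl group in the 4-nitrophenyl member. C9 is bonded directly to C7, an atom that loses a bond, and C9 itself loses none. In the product, the group on C9 stands across the ring from the trifluoromethyl group. The difluoromethyl member therefore gives a substituted benzene, and the 4-nitrophenyl member gives a biphenyl with the nitro group on the second ring.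

Gaps of 1.0 kcal/mol or less are left uncalled; the zero of both barriers is the reactant at its lowest located minimum; no structure is optimised anew in the solvent model: the geometries are the gas-phase ones; every barrier below is an electronic energy at B3LYP-D3(BJ)/def2-SVP.

The barriers in the gas phase are 15.6 kcal/mol for the difluoromethyl member and 14.4 kcal/mol for the 4-nitrophenyl member; the 4-nitrophenyl member's is the lower by 1.2 kcal/mol.

The difluoromethyl member's barrier stands at 15.7 kcal/mol and the 4-nitrophenyl member's at 14.2 kcal/mol in a conductor-like polarizable continuum model of toluene; the gap is 1.5 kcal/mol, and the lower barrier is the 4-nitrophenyl member's.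

With the change of medium the difluoromethyl member's barrier moves by +0.1 kcal/mol and the 4-nitrophenyl member's by -0.2 kcal/mol; with its sign, as the 4-nitrophenyl member's barrier less the difluoromethyl member's, the gap reads -1.2 kcal/mol and then -1.5 kcal/mol: a move of 0.3 kcal/mol.

For the 329 pairs counted in this class, which 247 reactions make up, a single barrier moves by a median of 0.5 kcal/mol, the gap of a pair by a median of 0.2 kcal/mol, signs left aside; eight of ten gaps stay within 0.4 kcal/mol; of the 129 pairs whose gap is called in the gas phase, the order in the conductor-like model of toluene is the same in 115, the reverse in none and too close to call in 14; this pair is among those counted.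

Turning to a further pair of the class, the estimate of the gap in the conductor-like model of toluene is the gap in the gas phase, to within 0.4 kcal/mol in eight cases of ten; a barrier by itself moves by 0.5 kcal/mol in the median, at least twice as far as a gap (0.2 kcal/mol); how true the continuum model is lies outside these numbers.

Worked on this pair: a move of 0.3 kcal/mol, within the allowance of 0.4 kcal/mol; the 4-nitrophenyl member has the lower barrier in the gas phase and in the conductor-like model of toluene alike: the order holds.

How often such an estimate holds was counted on some computed cases of the class; for further cases it may hold less often.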